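`COC[N+:6]([B-:3](Cl)(Cl)[CH2:8][CH:7]=[CH2:9])=[CH2:2]>>COC[N:6]([B:3](Cl)Cl)[CH2:2][CH2:9][CH:7]=[CH2:8]`

`CC(C)(C)[N+:6]([B-:3](Cl)(Cl)[CH2:8][CH:7]=[CH2:9])=[CH2:2]>>CC(C)(C)[N:6]([B:3](Cl)Cl)[CH2:2][CH2:9][CH:7]=[CH2:8]`

Read from left to right, both reactions drawn here are of one class: each is a transfer of the allyl group from boron to the imine carbon within the adduct of an allylborane with an imine, over a ring of six, giving an aminoborane.

Both reactants hold the same core. Boron B3 carries two chlorine atoms and an allyl group, bound through C8, with C7 in the middle of that group and C9 at its terminal methylene end. B3 is also bonded to N6, and N6 is double-bonded to the methylene carbon C2; N6 carries the formal positive charge and B3 the formal negative one. The atoms C2, N6, B3, C8, C7 and C9 make up the ring of six. In both reactions C9-C2 forms and C8-B3 breaks, in the same step. C7-C8 rises to a double bond, C9-C7 drops to a single bond, and N6-C2 drops to a single bond. The one group that is changed sits on N6, a ring atom that stands next to C2, an end of the new bond, and next to B3, an end of the breaking bond. In the methoxymethyl member, N6 is bonded to a methylene carbon bearing a methoxy group; in the tert-butyl member, to a carbon bearing three methyl groups. Each product is a neutral aminoborane: N6 keeps its group and its bond to B3, B3 keeps both chlorine atoms, and N6 also carries a four-carbon chain running C2, C9, C7, C8, with a terminal double bond between C7 and C8.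

Both kinds of energy rest on the geometries computed at B3LYP-D3(BJ)/def2-SVP, and the harmonic frequencies are computed there too; the level B3LYP-D3(BJ)/def2-SVP and the gas phase apply to every barrier here; gaps of 1.0 kcal/mol or less are left uncalled; for either member a barrier is the height above the reactant at its lowest located minimum; zero-point-corrected means that the zero-point energy of the harmonic vibrations is added to the electronic energy. In electronic energy the barrier is 5.2 kcal/mol for the methoxymethyl member and 7.9 kcal/mol for the tert-butyl member; the gap is 2.7 kcal/mol, and the lower barrier is the methoxymethyl member's. For the methoxymethyl member the barrier in the zero-point-corrected energy is 5.7 kcal/mol, for the tert-butyl member it is 8.4 kcal/mol, a gap of 2.7 kcal/mol with the methoxymethyl member as the lower. Between electronic energy and the zero-point-corrected energy the two barriers move by +0.5 kcal/mol (the methoxymethyl member) and +0.5 kcal/mol (the tert-butyl member): taken as the tert-butyl member's barrier less the methoxymethyl member's, the gap is +2.7 kcal/mol before the change and after, the same to the tenth. Among 101 counted pairs that 97 reactions of the class form, 0.3 kcal/mol is the median size of a barrier's move and 0.1 kcal/mol that of a gap's; eight of ten gaps move by 0.2 kcal/mol or less; where the gap is called in electronic energy, in 71 pairs, the order holds in the zero-point-corrected energy in 69, turns in none and is too close to call in 2; this pair is one of those counted. Turning to a further pair of the class, the gap in the zero-point-corrected energy is usually found within 0.2 kcal/mol of the gap in electronic energy; a barrier by itself moves by 0.3 kcal/mol in the median, at least twice as far as a gap (0.1 kcal/mol); these numbers leave aside how near the harmonic treatment comes to the truth. This pair's own move of the gap, 0.0 kcal/mol, lies within the 0.2 kcal/mol that covers eight cases of ten; the methoxymethyl member has the lower barrier in electronic energy and in the zero-point-corrected energy alike: the order holds.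

How often such an estimate holds was counted on some computed cases of the class; for further cases it may hold less often.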